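`CC/[N:3]=[CH:8]/[O:5][C:1](C)=O>>CC[N:3]([CH:8]=[O:5])[C:1](C)=O`

`CC(C)/[N:3]=[CH:8]/[O:5][C:1](C)=O>>CC(C)[N:3]([C:1](C)=O)[CH:8]=[O:5]`

Taken from left to right as drawn, the one reaction is a Mumm rearrangement and so is the other.

The single change between the two structures: an ethyl group on N3 in the ethyl member, an isopropyl group on N3 in the isopropyl member. Left-hand side of each: an open chain, with N3 double-bonded to C8, C8 bonded to O5, and O5 bonded to C1, the carbonyl carbon of an acetyl group. Right-hand side of each: N3 bonded to three carbons, namely the changed group, C8 of a formyl group and C1 of the acetyl group. For both reactions, the N3-C1 bond forms, the O5-C1 bond breaks, C8-N3 drops to a single bond, and C8-O5 rises to a double bond. The changed group stands directly on N3 on both sides, on an atom whose bonds change.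

Lower means more negative or less positive, and a lower member is named only where the two differ by more than 1.0 kcal/mol; gas phase and electronic energy are common to the four reaction energies; a reaction energy is, for both members, the difference between the reactant and the product, each at its lowest located minimum, left-hand side subtracted from right-hand side; the same structures, those optimised at B3LYP-D3(BJ)/def2-SVP, are used at both levels.

At M06-2X/def2-TZVP the reaction energy of the ethyl member is -16.2 kcal/mol and that of the isopropyl member -13.2 kcal/mol: a difference of 3.0 kcal/mol, and the ethyl member lies lower.

For the reaction energy at ωB97M-V/def2-TZVP the calculation returns -16.4 kcal/mol for the ethyl member and -13.5 kcal/mol for the isopropyl member; the difference comes to 2.9 kcal/mol, and the lower value belongs to the ethyl member.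

Run the isopropyl member's reaction forwards and the ethyl member's backwards, on paper: the energy of that exchange is the isopropyl member's reaction energy less the ethyl member's.

The shifts from M06-2X/def2-TZVP to ωB97M-V/def2-TZVP are -0.2 kcal/mol (the ethyl member) and -0.3 kcal/mol (the isopropyl member); the difference between the two changes by 0.1 kcal/mol, from +3.0 kcal/mol to +2.9 kcal/mol.

Within the class (136 counted pairs from 109 reactions), a pair's difference changes by a median of 0.2 kcal/mol, against 0.3 kcal/mol for a reaction energy alone, both as sizes; in eight pairs out of ten the change is 1.0 kcal/mol or less; of 103 pairs with a lower member at M06-2X/def2-TZVP, that member is still the lower at ωB97M-V/def2-TZVP in 102, the other one in none, and the call is too close in 1; this pair was itself counted.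

Given a further pair from this class, the difference at M06-2X/def2-TZVP is kept as the estimate at ωB97M-V/def2-TZVP, with 1.0 kcal/mol either way covering eight cases out of ten; the ranking is kept in 102 of 103 ranked pairs; one reaction energy alone shifts by 0.3 kcal/mol in the median, more than the 0.2 kcal/mol of a difference but short of double; what is measured is the change of level, not the error of either level.

Carried over unchanged, this pair's difference would be off by 0.1 kcal/mol, within the 1.0 kcal/mol allowed; at M06-2X/def2-TZVP as at ωB97M-V/def2-TZVP, the lower reaction energy belongs to the ethyl member.

How often such an estimate holds was counted on some computed cases of the class; for further cases it may hold less often.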